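The bonds that have to be made and broken stand in the atom labels of the reaction as drawn: `CNC(=O)[C@H:2]([CH3:8])[N+:3](C)(C)[O-:6]>>CNC(=O)[CH:2]=[CH2:8].C[N:3](C)[OH:6]`. The step drawn here, read from left to right, is a Cope elimination. The reactant is one molecule, an amine oxide: N3 carries a formal positive charge, two methyl groups and O6, and O6 carries a formal negative charge. N3 is also bonded to C2, a stereocentre that bears one hydrogen, the methyl carbon C8 and the carbonyl carbon of a secondary amide whose nitrogen has one methyl group. H8 is one of the three hydrogens on C8. In this step the H8-O6 bond forms, while the H8-C8 bond and the C2-N3 bond break. C8-C2, a single bond in the reactant, rises to a double bond. Two molecules result. In the amide, the new double bond joins C2 and C8, with one hydrogen on C2 and two on C8. In the other product, O6 bears the former H8 as a hydroxyl group, and N3 has lost its formal charge. The transition state is s-trans: the non-reacting carbonyl group on C2 has its oxygen on the side of its bond to C2 away from the forming double bond C8-C2. B3LYP-D3(BJ)/def2-SVP for energies, geometries and harmonic frequencies alike, an ideal gas at 298.15 K and 1 atm; in this class one molecule passes through the saddle point, and barriers count from the reactant at its lowest located minimum. To reach a free energy of activation the electronic barrier is corrected for zero-point energy, for thermal enthalpy and, through minus the temperature times its change, for entropy. -4.7 kcal/mol: that is the correction of this step, whose barrier is 22.5 kcal/mol in electronic energy and 17.8 kcal/mol in free energy. The entropy term alone comes to -0.6 kcal/mol: a single molecule keeps its translation and nearly all its rotation on the way to the saddle point. Four in five of 86 counted steps of the class show a correction from -5.5 kcal/mol to -3.5 kcal/mol, median -4.5 kcal/mol; this step's correction lies inside that range. The class's lesson for a further step: electronic barrier less 4.5 kcal/mol for the barrier in free energy; a margin of 1.0 kcal/mol covered at least four in five counted steps. For this step the median correction gives 18.0 kcal/mol, the computed barrier 17.8 kcal/mol: a gap of 0.2 kcal/mol, inside the margin. B3LYP-D3(BJ)/def2-SVP puts this step's electronic barrier too low: on the same geometries ωB97M-V/def2-TZVP gives 31.6 kcal/mol.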